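`CCC[C-:2]([C:8](C)=[CH2:6])[N+:3](C)=[CH2:1]>>CCC[C:2]1=[C:8](C)[CH2:6][CH2:1][N:3]1C`

`C[C:8](=[CH2:6])[C-:2](c1ccccc1)[N+:3](C)=[CH2:1]>>C[C:8]1=[C:2](c2ccccc2)[N:3](C)[CH2:1][CH2:6]1`

The two reactions drawn here belong to one class: read from left to right, each is a 1,5-electrocyclisation of a C-vinyl azomethine ylide.

The propyl member and the phenyl member start from one skeleton: a carbon, C2, drawn with the negative charge, bonded to a positive nitrogen, N3, on one side and to C8 on the other. N3 carries a methyl group and a double bond to the methylene end C1. C8 carries a methyl group and a double bond to the methylene end C6. This is a plain ring closure: C1 and C6 are the two ends of the chain C1, N3, C2, C8, C6, and they join. C1-C6 forms, and no bond breaks as drawn. Along the chain, N3-C1 drops to a single bond, C8-C6 drops to a single bond, and C2-C8 rises to a double bond. Neither C2 nor N3 carries a charge in the product. The one change is the group on C2: a propyl chain in the propyl member, a phenyl ring in the phenyl member. It sits directly on C2, an end of C2-C8, and two bonds away from each end of C1-C6. Each product is a neutral dihydropyrrole, a five-membered ring with one nitrogen, and it has the propyl or phenyl group on the ring carbon next to that nitrogen.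

Two barriers that lie 1.0 kcal/mol or less apart count as too close to call; all barriers here come from one level, B3LYP-D3(BJ)/def2-SVP, in the gas phase; the two barriers have the same kind of zero: the reactant at its lowest located minimum; each structure is optimised at B3LYP-D3(BJ)/def2-SVP, and the harmonic frequencies are computed on it at the same level; the zero-point-corrected energy is the electronic energy plus the zero-point energy of the harmonic vibrations.

In electronic energy the barrier is 8.8 kcal/mol for the propyl member and 10.6 kcal/mol for the phenyl member; between the two lies a gap of 1.8 kcal/mol, the propyl member being the lower.

The propyl member comes to a barrier of 8.6 kcal/mol in the zero-point-corrected energy, the phenyl member to one of 10.6 kcal/mol: the propyl member has the lower barrier, by 2.0 kcal/mol.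

Going from electronic energy to the zero-point-corrected energy, the barrier of the propyl member moves by -0.2 kcal/mol, that of the phenyl member by 0.0 kcal/mol; taken as the phenyl member's barrier less the propyl member's, the gap is +1.8 kcal/mol in electronic energy and +2.0 kcal/mol in the zero-point-corrected energy, a move of 0.2 kcal/mol.

Across 141 counted pairs of 99 reactions in this class, the sizes of the moves have these medians: 0.2 kcal/mol for a barrier, 0.1 kcal/mol for a gap; for eight of ten gaps the move is 0.3 kcal/mol or less; 72 of the pairs have a gap that is called in electronic energy: in the zero-point-corrected energy the order is kept in 71 of these, turned round in none and too close to call in 1; this pair is one of those counted.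

Turning to a further pair of the class, take the gap in electronic energy as the estimate of the gap in the zero-point-corrected energy, usually to within 0.3 kcal/mol; a single barrier is another matter: its median move, 0.2 kcal/mol, is at least twice the gap's, 0.1 kcal/mol; these numbers are on the change of the kind of energy alone, not on how true the harmonic treatment is.

The gap of this pair moves by 0.2 kcal/mol, which lies within the 0.3 kcal/mol that covers eight cases of ten; the pair's order holds: the propyl member has the lower barrier in electronic energy and in the zero-point-corrected energy.

How often such an estimate holds was counted on some computed cases of the class; for further cases it may hold less often.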